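Begin with what the forecaster could see, and what it could not. It had the drawing that you have in front of you now: `CO[C:4]1=[CH:3][C:1](=O)[C@@H:7]1C(C)C>>CO/[C:4]([CH:3]=[C:1]=O)=[CH:7]/C(C)C`. It also knew which bonds change, along with the level of theory and the medium. It had no number from the calculation, and you get those only once its reasoning is on the table.

Read the left side with me. The reactant holds a four-membered ring. C1 carries the carbonyl oxygen, C4 the methoxy group, and C7 the isopropyl group and one hydrogen. C3 bears one hydrogen and is double-bonded to C4. Now the right side. The ring is gone: C1-C7 breaks. C1-C3 rises to a double bond, and that gives the ketene unit. C4-C7 rises to a double bond, and C3-C4 drops to a single bond.

The step drawn here, read from left to right, is an electrocyclic ring opening of a cyclobutenone to a vinylketene.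

What would you expect from that alone? The forecaster reasoned that the price of the step would be set by how easily the ring can stretch C1-C7 while its ends rotate. It argued that the methoxy group on C4 would act as a donor and that this donor would stabilise both the transition state and the open form. It mistakenly expected the isopropyl group on C7 to rotate outward, away from the ketene oxygen; the drawn product has that group cis to the ketene unit, which means inward rotation. The forecaster concluded that the barrier would lie somewhat below that of the unsubstituted ring.

And the geometry? The forecaster pictured C1-C7 stretched to roughly midway between the intact ring bond and the separated ends. It assumed that the shift of the double bond would be partly advanced at that point. It judged that the transition state would stand centrally on the path.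

Now to the calculation, and first to its terms. The level is ωB97M-V/def2-TZVP//B3LYP-D3(BJ)/def2-SVP in the gas phase and the energies are given in electronic energy, unless something else is named; a barrier is counted from the minimum at the reactant end of the path.

How high is the climb? The calculation arrives at a barrier of 30.9 kcal/mol in electronic energy above the minimum at the reactant end of the path at ωB97M-V/def2-TZVP//B3LYP-D3(BJ)/def2-SVP in the gas phase. The blind forecast of 27.0 kcal/mol for the barrier in electronic energy above the minimum at the reactant end of the path at ωB97M-V/def2-TZVP//B3LYP-D3(BJ)/def2-SVP in the gas phase came out 3.9 kcal/mol too low.

And how do the two ends of the path compare? Ring and open chain stand apart by a reaction energy of 10.7 kcal/mol in electronic energy between the minima at the two ends of the path at ωB97M-V/def2-TZVP//B3LYP-D3(BJ)/def2-SVP in the gas phase.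

Turn next to the bond that breaks. The optimised structures put C1-C7 at 1.57 Å at the reactant end of the path and C1-C7 at 2.19 Å at the transition state. The forecast of 2.10 Å for C1-C7 came out 0.09 Å too short, which counts as a hit.

Now look past the distance, at the bonding. Bond orders are Wiberg bond orders in the IAO basis and charges are IAO charges, at B3LYP-D3(BJ)/def2-SVP. Start with the two carbons of the breaking bond. You find a charge of 0.37 e on C1 at the reactant end of the path and a charge of 0.40 e on C1 at the transition state. On its partner you find a charge of -0.16 e on C7 at the reactant end of the path and a charge of -0.25 e on C7 at the transition state.

What about the path as a whole? Along the path the bonds change in one stage.

And at the saddle point itself, how far have the four bonds come? The computed structure has C1-C7 with a bond order of 0.37 at the transition state. Beside it stand C1-C3 with a bond order of 1.40, C4-C7 with a bond order of 1.31 and C3-C4 with a bond order of 1.25. C1-C7 has made 62% of its change in bond order.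

Where, then, does the transition state stand on the path? The blind forecast that the transition state would be central does not hold: the transition state is late.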